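`CC(=O)OC[C@H:6]1[CH:2]=[CH:5][CH:3]=[CH:8]1`

Two bonds concern you here, H6-C8, to be made, and H6-C6, to be broken, and you read both off the reaction as drawn: `CC(=O)OC[C@H:6]1[CH:2]=[CH:5][CH:3]=[CH:8]1>>CC(=O)OC[C:6]1=[CH:2][CH:5]=[CH:3][CH2:8]1`.

As drawn, from left to right, this step is a [1,5]-sigmatropic hydrogen shift.

What is the reactant? It is a ring of five carbon atoms with two double bonds and one side chain. That side chain is a methylene group attached to the oxygen of an acetate ester.

Where does the side chain stand? It stands on C6, the one saturated ring carbon. C6 bears H6 and the methylene group, and its ring neighbours are C2 and C8. Each of the other four ring carbons, C2, C5, C3 and C8, bears one hydrogen as drawn. The double bonds of the reactant lie between C2 and C5 and between C3 and C8, with a single bond between C5 and C3.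

Which atoms does H6 connect? It connects C6 and C8, two direct ring neighbours. H6-C6 breaks and H6-C8 forms. What happens to the rest of the ring? C6-C2 rises to a double bond, and C5-C3 rises to a double bond. C2-C5 drops to a single bond, and C3-C8 drops to a single bond.

What is new in the product? The side chain now stands on a doubly bonded ring carbon, C6, which bears no hydrogen. C8 is the new saturated ring carbon, with two hydrogens, the former H6 among them. The acetate ester and its methylene group are drawn identically on both sides of the arrow.

Counted from the reactant at its lowest located minimum; in this class one molecule passes through the saddle point; all at B3LYP-D3(BJ)/def2-SVP in the gas phase, the geometries and harmonic frequencies too.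

The energy that vibrations keep at absolute zero, the zero-point energy, differs between starting point and saddle point: that difference is added.

A correction of -2.4 kcal/mol leads from 24.4 kcal/mol in electronic energy to 22.0 kcal/mol with zero-point energy.

610 reactions counted for the class: a median correction of -3.0 kcal/mol, four in five between -3.5 kcal/mol and -2.4 kcal/mol.

A margin of 0.6 kcal/mol around the electronic barrier less 3.0 kcal/mol took in at least four in five of these reactions: keep it for a further reaction.

For this reaction the median correction gives 21.4 kcal/mol, the computed barrier 22.0 kcal/mol: a gap of 0.6 kcal/mol, inside the margin.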